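How much of the new ring exists at the saddle point of this step? Start from the drawing: `Fc1cccc([N:8]=[N+:2]=[N-:7])c1.CO/[CH:9]=[CH:4]/C=O>>CO[C@H:9]1[N:8](c2cccc(F)c2)[N:2]=[N:7][C@@H:4]1C=O`. As drawn, from left to right, this step is a 1,3-dipolar cycloaddition of an azide to an alkene. Partner A is `[N-:7]=[N+:2]=[N:8]c1cccc(F)c1`, which bears N2, N7 and N8, and partner B is `CO/[CH:9]=[CH:4]/C=O`, which bears C4 and C9.

Reading partner A: three nitrogens in a chain, N8 bonded to N2 and N2 bonded to N7, with N2 formally positive and N7 formally negative. N8 carries the benzene ring, and the fluorine sits meta to N8 on that ring. Reading partner B: C9 and C4 share the carbon-carbon double bond, C9 carries the methoxy group and C4 carries the aldehyde group.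

Which bonds change? N8-C9 forms and N7-C4 forms, so the two ends of the nitrogen chain attach to the two alkene carbons and a ring of five atoms closes: N8, N2, N7, C4, C9. C9-C4 drops to a single bond, and N8-N2 drops to a single bond. N7-N2 is drawn double on both sides. In the product, C9 and C4 each hold four different groups.

Open points: how long are N8-C9 and N7-C4 at the saddle point, where does that point lie between the two ends, what does the climb cost, and which partner pays for the bending?

The saddle point shows N8-C9 at 2.08 Å and N7-C4 at 2.13 Å at the transition state. For scale, the path ends with an N8-C9 distance of 1.46 Å at the product end of the path and an N7-C4 distance of 1.48 Å. The reacting atoms at the saddle point form a ring of five atoms, and the aldehyde group there is s-cis: its oxygen stands on the same side of its bond to C4 as the double bond C9-C4.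

Now the bonding. Charges are IAO charges and bond orders are Wiberg bond orders in the IAO basis, at B3LYP-D3(BJ)/def2-SVP. The bond order of N8-C9 at the transition state, 0.35, and that of N7-C4, 0.38, are about the same, and on average the two forming bonds stand at 37% of their change in bond order at the transition state. Among the bonds already present in the partners, the optimised structure has a bond order of 1.38 for N8-N2, a bond order of 1.33 for C9-C4 and a bond order of 2.05 for N7-N2.

Where does this put the saddle point between the two ends? This is an early transition state, and the path runs in one stage.

Now the cost. Energies are given in free energy (harmonic, 1 M) at ωB97M-V/def2-TZVP//B3LYP-D3(BJ)/def2-SVP in the gas phase and a barrier is counted from the complex of the two partners, unless something else is named. The climb to the saddle point comes out as a 26.7 kcal/mol barrier at ωB97M-V/def2-TZVP//B3LYP-D3(BJ)/def2-SVP in the gas phase, in free energy (harmonic, 1 M), above the complex of the two partners.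

Which partner pays for the bending into shape? The electronic distortion energy of partner B at B3LYP-D3(BJ)/def2-SVP in the gas phase, 9.7 kcal/mol, is smaller than that of partner A, 24.5 kcal/mol. Splitting the climb into its parts, the 24.5 kcal/mol of electronic energy to distort partner A, the 9.7 kcal/mol of electronic energy to distort partner B and the electronic interaction energy of -20.7 kcal/mol between them add up to the barrier of 13.5 kcal/mol in electronic energy above the separated molecules at B3LYP-D3(BJ)/def2-SVP in the gas phase.

Where does the step end? The path finishes with a -15.0 kcal/mol reaction energy at ωB97M-V/def2-TZVP//B3LYP-D3(BJ)/def2-SVP in the gas phase, in free energy (harmonic, 1 M), between the minima at the two ends of the path.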